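Student: In `CC(=O)[C:1]#[N+:5][O-:7].C[C:3](c1c(F)c(F)c(F)c(F)c1F)=[O:9]>>CC(=O)[C:1]1=[N:5][O:7][C@:3](C)(c2c(F)c(F)c(F)c(F)c2F)[O:9]1`, which bonds are made and which are broken?

Tutor: C1-O9 and O7-C3 are the two bonds to make, and neither exists on the left side. As drawn, from left to right, this step is a 1,3-dipolar cycloaddition of a nitrile oxide to a carbonyl group.

Take the left side one molecule at a time. The nitrile oxide is `CC(=O)[C:1]#[N+:5][O-:7]`. Its C1 bears an acetyl group and is triply bonded to N5, which has a formal positive charge, and N5 is bonded to O7, which has a formal negative charge. The carbonyl partner is the ketone `C[C:3](=[O:9])c1c(F)c(F)c(F)c(F)c1F`. Its C3 is double bonded to O9 and bears a methyl group and a pentafluorophenyl ring.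

The right side is a single molecule, `CC(=O)[C:1]1=[N:5][O:7][C@:3](C)(c2c(F)c(F)c(F)c(F)c2F)[O:9]1`. As for your second question, no pair of atoms bonded on the left is apart on the right, and no bond is cut. Two bonds change their drawn order instead. C1-N5 drops to a double bond. O9-C3 drops to a single bond. The formal charges on N5 and O7 are gone, and the product is drawn with none.

The product contains a ring of five atoms. Within it, O9 bridges C1 and C3, and the other way round from C1 to C3 runs through N5 and O7. C1 now has three neighbours: the acetyl carbon, N5 and O9. C3 now has four different groups on it, namely O7, O9, the methyl group and the pentafluorophenyl ring, and the drawing gives it one configuration.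

The comparison is of electronic energies in the gas phase; each reaction energy is taken between the separate, relaxed molecules of the two sides; the geometries come from B3LYP-D3(BJ)/def2-SVP and stay the same at both levels. The reaction energy of this step is -36.4 kcal/mol at M06-2X/def2-TZVP, -38.6 kcal/mol at ωB97M-V/def2-TZVP: a shift of -2.2 kcal/mol. Over 75 counted steps of this class, the median shift is -2.1 kcal/mol and eight of ten fall between -2.8 kcal/mol and -1.2 kcal/mol; this step, not one of those counted, lies inside that span. For a further step in this class, take 2.1 kcal/mol off the value at M06-2X/def2-TZVP, and the result estimates that step's reaction energy at ωB97M-V/def2-TZVP, allowing 0.9 kcal/mol, that span's farthest reach from its median; that margin is on the change of level alone. For this step the rule yields -36.4 kcal/mol less 2.1 kcal/mol, that is -38.5 kcal/mol, against -38.6 kcal/mol at ωB97M-V/def2-TZVP, 0.1 kcal/mol away, inside the margin; the rule aside, 2.2 kcal/mol separates the value at M06-2X/def2-TZVP from the value at ωB97M-V/def2-TZVP.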